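`CC(C)/[CH:1]=[S+:3]/[O-:9].O=C[CH:6]=[CH2:4]>>CC(C)[C@H:1]1[S:3][O:9][CH2:4][C@@H:6]1C=O`

`CC(C)/[CH:1]=[S+:3]/[O-:9].COC(=O)[CH:6]=[CH2:4]>>COC(=O)[C@H:6]1[C@H:1](C(C)C)[S:3][O:9][CH2:4]1`

The pair shown is made of two reactions of a single class: from left to right as drawn, a 1,3-dipolar cycloaddition of a sulfine (a thiocarbonyl oxide) to an alkene each time.

One change separates the two: on the carbonyl carbon attached to C6, the formyl member has a hydrogen and the methoxycarbonyl member has a methoxy group. Left-hand side, both members: the sulfine, with an isopropyl group on C1, a double bond C1-S3, and O9 on S3. S3 carries the positive formal charge and O9 the negative one. Its partner is an alkene with the double bond C6-C4: C4 is the bare methylene end and C6 carries the group. Right-hand side: one neutral molecule per member, with a ring of five atoms running C1, S3, O9, C4, C6 and back to C1. Two bonds form, C1-C6 and O9-C4. C1-S3 drops to a single bond, and C6-C4 drops to a single bond. S3 and O9 carry no formal charge here. The changed group sits directly on C6 on both sides, on an alkene carbon at the left and on a ring carbon at the right. C6 is an atom whose bonds change, one end of the new C1-C6 bond. The hydrogen or methoxy group that tells the members apart sits one atom away from C6.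

Only the medium changes; the reaction energies stay electronic and at B3LYP-D3(BJ)/def2-SVP; which member has the lower, that is the more negative, reaction energy is said only for differences above 1.0 kcal/mol; for both members the reaction energy is taken between the separate, relaxed molecules of the two sides, right-hand side less left-hand side; in the solvent model no structure is relaxed again: reactants and products stand as optimised in the gas phase.

In the gas phase the formyl member shows a reaction energy of -40.5 kcal/mol, the methoxycarbonyl member one of -43.7 kcal/mol; the difference comes to 3.2 kcal/mol, and the lower value belongs to the methoxycarbonyl member.

The formyl member has a reaction energy of -38.7 kcal/mol in a conductor-like polarizable continuum model of toluene, the methoxycarbonyl member one of -41.9 kcal/mol; the methoxycarbonyl member's reaction energy is the lower of the two, by 3.2 kcal/mol.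

Run the methoxycarbonyl member's reaction forwards and the formyl member's backwards, on paper: the energy of that exchange is the methoxycarbonyl member's reaction energy less the formyl member's.

The formyl member's reaction energy shifts by +1.8 kcal/mol between the gas phase and the conductor-like model of toluene; the methoxycarbonyl member's shifts by +1.8 kcal/mol: the difference stays at -3.2 kcal/mol, the same to the tenth.

The count for this class covers 480 pairs built from 376 reactions: 0.3 kcal/mol is the median size of a difference's change, 1.8 kcal/mol that of a reaction energy's shift; in eight pairs out of ten the change is 0.5 kcal/mol or less; for the 374 pairs that can be ranked in the gas phase, the ranking in the conductor-like model of toluene is the same in 364, reversed in none and too close to call in 10; this pair is part of that count.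

If a further pair from the class is to be judged, the difference in the gas phase is kept as the estimate in the conductor-like model of toluene, with 0.5 kcal/mol either way covering eight cases out of ten; of the 374 ranked pairs the ranking survives in 364; for a single reaction energy the median shift is 1.8 kcal/mol, two times the difference's 0.3 kcal/mol or more; what is measured is the change of medium, not the error of the continuum model.

In this pair the difference is the same to the tenth at both settings, within the rule's 0.5 kcal/mol; the ranking is the same both times: the methoxycarbonyl member lies lower in the gas phase and in the conductor-like model of toluene.

How often such an estimate holds was counted on some computed cases of the class; for further cases it may hold less often.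

Oxidised sulfur needs a larger basis than def2-SVP. With the geometries unchanged, a better level, ωB97M-V/def2-TZVP, gives gas-phase reaction energies of -32.5 kcal/mol for the formyl member and -35.0 kcal/mol for the methoxycarbonyl member.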